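`Brc1ccc([C:4](=[CH2:6])[N-:9][N+:3]#[C:8]c2ccccc2)cc1`

Take the bonds C8-C6, N9-C4, C8-N3 and C4-C6: which of them have to be made, and which broken? Here is the step as drawn: `Brc1ccc([C:4](=[CH2:6])[N-:9][N+:3]#[C:8]c2ccccc2)cc1>>Brc1ccc([C:4]2=[N:9][N:3]=[C:8](c3ccccc3)[CH2:6]2)cc1`. The step drawn here, read from left to right, is a 1,5-electrocyclisation of an N-vinyl nitrile imine.

What is the reactant? It is an open chain of five heavy atoms, C6, C4, N9, N3 and C8, with a benzene ring attached on either side of it. C6 is a methylene end, with two hydrogens, joined to C4 by a double bond. C4 carries a para-bromophenyl group and has a single bond to N9. N9 bears a formal negative charge and N3 a formal positive charge, and a single bond joins the two nitrogens. N3 has a triple bond to C8, and C8 carries a plain phenyl group. How many atoms separate C6 from C8 along the chain? Three: C4, N9 and N3.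

Now, what has to change? At the two ends of the chain, C8-C6 forms, and this is the one new bond of the step. What is broken? You will find no bond lost outright, as the other three bonds change their order. C4-C6 drops to a single bond. N9-C4 rises to a double bond. C8-N3 drops from a triple bond to a double bond. The bond between the two nitrogens is drawn single on both sides.

The product is a ring of five atoms with two carbon-nitrogen double bonds and no formal charges. Its methylene, C6, now stands between C4 and C8, which keep their aryl groups.

Gas phase, electronic energies, barriers from the reactant at its lowest located minimum; the geometries come from B3LYP-D3(BJ)/def2-SVP. From B3LYP-D3(BJ)/def2-SVP to ωB97M-V/def2-TZVP this step's barrier goes from 16.1 kcal/mol to 12.9 kcal/mol: by -3.2 kcal/mol. Eight of ten of the 100 steps of its class computed alike show a move between -4.6 kcal/mol and -2.9 kcal/mol, with a median of -3.4 kcal/mol: this step lies inside that span. What to allow for on a next step of this class computed alike: 1.2 kcal/mol around the barrier at B3LYP-D3(BJ)/def2-SVP with the class's median added, as in eight of ten or more of these steps. On this step itself 16.1 kcal/mol with the median added gives 12.7 kcal/mol, 0.2 kcal/mol from the 12.9 kcal/mol at ωB97M-V/def2-TZVP: within that allowance; taken as it is, the barrier at B3LYP-D3(BJ)/def2-SVP misses that at ωB97M-V/def2-TZVP by 3.2 kcal/mol; this step is itself among the 100 steps counted.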